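Notes to self on `O=[C:7]1O[CH:5]1[CH:8](O)[O:6]O>>O=[C:7](O/[CH:5]=[CH:8]\O)[O:6]O`. Reading the reactant `O=[C:7]1O[CH:5]1[CH:8](O)[O:6]O` as drawn: C7 is a carbonyl carbon inside a three-membered ring, bonded to the ring oxygen and to C5. C5 is the other ring carbon, and it carries C8 outside the ring. C8 holds a hydroxyl group and the hydroperoxy group, attached through O6. In the product `O=C(OO)O/C=C\O` the small ring is gone.

What has to change? C7-O6 forms. C5-C7 breaks, and C8-O6 breaks as well. C8-C5 rises to a double bond. The ring oxygen stays attached to both C5 and C7, and the oxygen-oxygen bond is drawn on both sides. The four reacting atoms C7, C5, C8 and O6 make a four-membered ring at the saddle point.

Now what one would expect without any numbers. The forecaster reasoned that a four-membered array should be costly. It reasoned that the small lactone ring and its polarised carbon-carbon bond should make the price smaller. The forecaster thought that O6 is weakly held on C8, since the neighbouring oxygen and the hydroxyl group would weaken that bond. The forecaster pictured O6 as still attached to C8 and only beginning to reach toward C7. Both oxygen contacts were expected to be stretched at the saddle point, and the breaking one was expected to be further along than the forming one. From the weak bonds the forecaster concluded that the barrier should be moderate for a process of this shape.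

On to the geometry of the saddle point, where the calculation gives 1.60 Å for C7-O6 and 1.52 Å for C5-C7 and 2.11 Å for C8-O6 at the transition state. For the forming contact, the forecast of 2.05 Å for C7-O6 came out 0.45 Å too long. For the breaking contact, the forecast of 1.95 Å for C8-O6 came out 0.16 Å too short.

How far has each bond come? A word on definitions: the bond orders are of Wiberg's kind, in the IAO basis and the charges are IAO charges, at B3LYP-D3(BJ)/def2-SVP on the data set's geometries. On the two oxygen contacts: C7-O6 stands at 64% of its change in bond order at the transition state, and C8-O6 stands at 70% of its change in bond order. On that pair, the blind forecast that C8-O6 would be further along than C7-O6 at the transition state has the numbers leaning in its favour: they put C8-O6 ahead, though not by enough on every measure for a firm call. The ring carbon-carbon bond is the next to ask about: C5-C7 stands at 17% of its change in bond order at the transition state. Set against the forming bond, at the transition state, C5-C7 is less advanced than C7-O6. Set against the other breaking bond, at the transition state, C8-O6 is further along than C5-C7. In bond orders, the bond order of C5-C7 at the transition state, 0.77, is larger than that of C8-O6, 0.27. For the carbon-carbon bond that ends up double in the drawing, the calculation gives a bond order of 1.08 for C8-C5 at the transition state. As an overall average, the three forming and breaking bonds have made 50% of their change in bond order on average, and this is a central transition state. The spread among the bonds is captured by a synchronicity of 0.67 at the transition state.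

Where does the charge sit in this four-membered array? The calculation gives C7 with a charge of 0.58 e at the transition state and O6 with a charge of -0.26 e. On the two carbons that become the alkene it gives C8 with a charge of 0.27 e and C5 with a charge of -0.07 e.

Energies come last, with the convention noted once: what follows is electronic energy at B3LYP-D3/TZVP in the gas phase wherever nothing else is named, with each barrier counted from the reactant as the data set optimised it on its own. The energies are the RGD1 data set's own, at B3LYP-D3/TZVP; the set assigned the saddle point to this reaction with a trained classifier and reports no path followed from it at a DFT level; bond orders and charges are ours, at B3LYP-D3(BJ)/def2-SVP on the data set's geometries. How high is the climb? The calculation gives a barrier of 44.9 kcal/mol in electronic energy at B3LYP-D3/TZVP in the gas phase (above the reactant as the data set optimised it on its own). Against that number, the blind forecast of 33.0 kcal/mol for the barrier in electronic energy at B3LYP-D3/TZVP in the gas phase (above the reactant as the data set optimised it on its own) came out 11.9 kcal/mol too low. For the two sides the calculation gives a reaction energy of -19.9 kcal/mol in electronic energy at B3LYP-D3/TZVP in the gas phase (between the molecules of the two sides, each as the data set optimised it on its own). The way back from the product then has a 64.8 kcal/mol reverse barrier in electronic energy at B3LYP-D3/TZVP in the gas phase (above the product as the data set optimised it on its own).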